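Start with what you can read off the drawing: which groups sit on and next to the reacting atoms in `C[S@:1](=O)[O:5][CH2:7][C:6](c1ccc([N+](=O)[O-])cc1)=[CH2:2]>>C[S@@:1](=O)([CH2:2][C:6](c1ccc([N+](=O)[O-])cc1)=[CH2:7])=[O:5]`. As drawn, from left to right, this step is a [2,3] rearrangement of an allyl sulfinate to an allyl sulfone.

What stands at sulfur on the left? S1 carries a methyl group, a doubly bonded oxygen and O5, and O5 links it by a single bond to C7. What lies beyond O5? C7 is a methylene group between O5 and C6. C6 bears no hydrogen: it holds a phenyl ring with a nitro group para to the point of attachment, and it is doubly bonded to C2, a methylene end. You are looking at an allyl sulfinate with that aryl group on the middle carbon of the allyl unit.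

And on the right? The product is an allyl sulfone. Here S1 carries the methyl group, two doubly bonded oxygens, one of them O5, and C2. C2 is a methylene group between S1 and C6, and C7 is the methylene end of the alkene.

Which bonds are new and which are gone? C2-S1 forms, joining sulfur to the other end of the allyl unit, and C7-O5 breaks. What happens to the neighbouring bonds in the drawing? C6-C7 rises to a double bond, C2-C6 drops to a single bond, and O5-S1 rises to a double bond.

Electronic energies in the gas phase are used throughout; only the level of the energy changes: the geometries are those of B3LYP-D3(BJ)/def2-SVP; by reaction energy is meant the difference between the reactant and the product, each at its lowest located minimum. From B3LYP-D3(BJ)/def2-SVP to B3LYP-D3(BJ)/def2-TZVP this step's reaction energy goes from 6.1 kcal/mol to -10.0 kcal/mol: the reaction energy shifts by -16.1 kcal/mol; the two levels give the reaction energy opposite signs. Among the 97 steps counted for this class, the shift has its median at -14.5 kcal/mol; -15.4 kcal/mol to -13.2 kcal/mol holds eight of ten; this step, one of those counted, lies under that span. Given a further step of the class, its reaction energy at B3LYP-D3(BJ)/def2-SVP less 14.5 kcal/mol stands for the one at B3LYP-D3(BJ)/def2-TZVP; the margin is 1.3 kcal/mol, that span's farthest reach from its median; such a margin covers the move from one level to the other and says nothing of the error left at the second. Worked on this step, 6.1 kcal/mol less 14.5 kcal/mol makes -8.4 kcal/mol; the calculation at B3LYP-D3(BJ)/def2-TZVP has -10.0 kcal/mol, 1.6 kcal/mol away, outside the margin.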